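Student: When a paper quotes the barrier of this cycloaddition, which number does it mean?

Tutor: Start with the structures. The diene `CC/[CH:7]=[CH:1]/[CH:2]=[CH2:9]` carries an ethyl group on C7, while its other terminus, C9, is a plain methylene end. In `O=C[C:3](Br)=[CH2:4]` the carbon C3 bears both a bromine atom and the aldehyde group, and C4 is again a methylene end. C9-C3 forms and C7-C4 forms, so a six-membered carbocycle closes, `CC[C@H:7]1[CH:1]=[CH:2][CH2:9][C@:3](Br)(C=O)[CH2:4]1`. C9-C2, C1-C7 and C3-C4 each drop to a single bond, and C2-C1 rises to a double bond. At the transition state the reacting atoms form a ring of six atoms, in the exo arrangement with the diene s-cis.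

How high is the climb to that one saddle point, in which kind of energy, and counted from where? A convention has to come before any value: what follows is electronic energy at ωB97M-V/def2-TZVP on geometries from B3LYP-D3(BJ)/def2-SVP in the gas phase wherever nothing else is named, with each barrier counted from the separated molecules. In that convention the saddle point stands behind a 16.2 kcal/mol barrier in electronic energy above the separated molecules at ωB97M-V/def2-TZVP//B3LYP-D3(BJ)/def2-SVP in the gas phase.

Now change the kind of energy, one step at a time. With the vibrational ground level included, the calculation has an 18.0 kcal/mol barrier in electronic energy with zero-point energy above the separated molecules at ωB97M-V/def2-TZVP//B3LYP-D3(BJ)/def2-SVP in the gas phase. Thermal terms lead to a 17.3 kcal/mol barrier in enthalpy above the separated molecules at ωB97M-V/def2-TZVP//B3LYP-D3(BJ)/def2-SVP in the gas phase. Next comes a 31.0 kcal/mol barrier in free energy (harmonic, 1 atm) above the separated molecules at ωB97M-V/def2-TZVP//B3LYP-D3(BJ)/def2-SVP in the gas phase.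

The soft vibrations can be handled differently. In the treatment after Grimme the entropy of every vibration is interpolated between a harmonic oscillator and a free rotor, leaning toward the rotor as the vibration gets softer, while zero-point energy and enthalpy stay harmonic. That treatment yields a 31.8 kcal/mol barrier in free energy (low modes after Grimme, 1 atm) above the separated molecules at ωB97M-V/def2-TZVP//B3LYP-D3(BJ)/def2-SVP in the gas phase. Changing the standard state as well, one arrives at a 29.9 kcal/mol barrier in free energy (low modes after Grimme, 1 M) above the separated molecules at ωB97M-V/def2-TZVP//B3LYP-D3(BJ)/def2-SVP in the gas phase.

What remains is the starting point of the count. The two partners can form a complex, and from there the same saddle point means an 18.1 kcal/mol barrier in electronic energy above the complex of the two partners at ωB97M-V/def2-TZVP//B3LYP-D3(BJ)/def2-SVP in the gas phase.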